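Notes to self on the furan pair. The step as drawn for the first member: `CN(C)C(=O)c1cc[c:4](-[c:2]2[n:1][o:6][c:5](=O)[o:3]2)o1>>CN(C)C(=O)c1cc[c:4]([N:1]=[C:2]=[O:3])o1.O=[C:5]=[O:6]`. The second reactant is `C[Si](C)(C)Oc1cc[c:4](-[c:2]2[n:1][o:6][c:5](=O)[o:3]2)o1`. Both reactants carry a five-membered ring on the furan. C4 is the furan carbon that holds it, through C2. Going round that ring the atoms are C2, N1, O6, C5 and O3, and O3 closes back onto C2. In the drawn step C4-N1 forms, while C4-C2, N1-O6 and C5-O3 break. C5 and O6 leave as carbon dioxide, and N1, C2 and O3 stay on C4 as the isocyanate. C2-O3 rises to a double bond, and O6-C5 does too.

The one change sits on the other furan carbon bonded to the ring oxygen. That carbon carries a dimethylcarbamoyl group in one member and a trimethylsiloxy group in the other. The group stands on no reacting atom and next to none, with the ring oxygen between its carbon and C4.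

The forecaster pictured N1 as electron-poor at the transition state, with C4 moving onto it as a nucleophile. It thought the lone pair of the trimethylsiloxy oxygen would feed density through the furan to C4. It reasoned that the dimethylcarbamoyl group would pull density out of the ring and leave C4 a poorer migrating carbon. The forecaster expected the trimethylsiloxy member to have the lower barrier and guessed a size for the gap.

What follows is electronic energy at ωB97M-V/def2-TZVP on geometries from B3LYP-D3(BJ)/def2-SVP in the gas phase, with each barrier counted from the reactant at its lowest located minimum, wherever nothing else is named. The blind forecast that the trimethylsiloxy member would have the lower barrier holds: the barrier in electronic energy above the reactant at its lowest located minimum at ωB97M-V/def2-TZVP//B3LYP-D3(BJ)/def2-SVP in the gas phase for the trimethylsiloxy member, 42.3 kcal/mol, is lower than that for the dimethylcarbamoyl member, 43.9 kcal/mol. In the calculation, the barrier in electronic energy above the reactant at its lowest located minimum at ωB97M-V/def2-TZVP//B3LYP-D3(BJ)/def2-SVP in the gas phase of the trimethylsiloxy member lies 1.6 kcal/mol below that of the dimethylcarbamoyl member. On the size of that gap, the blind forecast of 2.5 kcal/mol for the gap by which the trimethylsiloxy member would lie below the other, both barriers taken in electronic energy above the reactant at its lowest located minimum at ωB97M-V/def2-TZVP//B3LYP-D3(BJ)/def2-SVP in the gas phase, came out 0.9 kcal/mol too large, which counts as a hit.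

Now each transition state. The bond orders are of Wiberg's kind, in the IAO basis and the charges are IAO charges, at B3LYP-D3(BJ)/def2-SVP. The transition state is central in both members.

Start at N1, the atom that the furan carbon has to reach. C4-N1 at the transition state of the trimethylsiloxy member, 2.05 Å, is shorter than that bond at the transition state of the dimethylcarbamoyl member, 2.09 Å. Then the bond that C4 has to give up. The two members are about the same in the C4-C2 distance, the charge on C2, the charge on N1 and the charge on C5, all at the transition state. C4-C2 and C4-N1 are about equally far along at the transition state of the dimethylcarbamoyl member.

Next comes the ring bond on N1 itself. N1-O6 at the transition state of the dimethylcarbamoyl member, 1.93 Å, is shorter than that bond at the transition state of the trimethylsiloxy member, 1.99 Å. N1-O6 is further along than C4-N1 at the transition state of the dimethylcarbamoyl member, and at the transition state of the trimethylsiloxy member, N1-O6 is further along than C4-N1.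

The remaining ring bond is C5-O3. C5-O3 at the transition state of the dimethylcarbamoyl member, 2.03 Å, is longer than that bond at the transition state of the trimethylsiloxy member, 1.84 Å. At the transition state of the dimethylcarbamoyl member, C4-C2 is less advanced than C5-O3, and C5-O3 is further along than C4-C2 at the transition state of the trimethylsiloxy member.

For the end of the step, the reaction energy in electronic energy between the separate, relaxed molecules of the two sides at ωB97M-V/def2-TZVP//B3LYP-D3(BJ)/def2-SVP in the gas phase for the trimethylsiloxy member, -36.5 kcal/mol, is higher than that for the dimethylcarbamoyl member, -40.6 kcal/mol. For comparison, the barrier in electronic energy above the reactant at its lowest located minimum at B3LYP-D3(BJ)/def2-SVP in the gas phase for the trimethylsiloxy member, 38.0 kcal/mol, is lower than that for the dimethylcarbamoyl member, 40.7 kcal/mol.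

Two ring oxygens are left to look at, O3 and O6. The charge on O3 at the transition state of the trimethylsiloxy member, -0.42 e, is more positive than that at the transition state of the dimethylcarbamoyl member, -0.45 e. The charge on O6 at the transition state of the trimethylsiloxy member, -0.36 e, is more negative than that at the transition state of the dimethylcarbamoyl member, -0.31 e.

Which way does the charge on O6 go with the barrier in this pair?

In this pair the lower barrier in electronic energy above the reactant at its lowest located minimum at ωB97M-V/def2-TZVP//B3LYP-D3(BJ)/def2-SVP in the gas phase goes with the more negative charge on O6 at the transition state.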